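`c1ccc(-c2cc[n:9]cc2)cc1.[CH2:8]1[O:2][O:3]1`

The question is which bonds this step makes and breaks between its labelled atoms, and what margin to keep on a further step of its class. The reacting nitrogen N9 has two ring carbons as its neighbours, and the reacting oxygens O2 and O3 are bonded to each other and to the methylene carbon C8, in the reaction `c1ccc(-c2cc[n:9]cc2)cc1.[CH2:8]1[O:2][O:3]1>>c1ccc(-c2cc[n+:9]([O-:2])cc2)cc1.[CH2:8]=[O:3]`. As drawn, from left to right, this step is an oxidation of a pyridine at nitrogen to its N-oxide by a dioxirane.

The pyridine `c1ccc(-c2cc[n:9]cc2)cc1` is a ring of six atoms, five carbons and a nitrogen. A phenyl group, itself a ring of six carbons, stands on the ring carbon across from N9, and each of the two ring carbons beside N9 carries a hydrogen. N9 is neutral as drawn and carries no substituent. The dioxirane `[CH2:8]1[O:2][O:3]1` is a ring of three atoms. C8 carries two hydrogens beside its two oxygens, and both oxygens are neutral as drawn.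

Two molecules stand on the product side. In `c1ccc(-c2cc[n+:9]([O-:2])cc2)cc1`, N9 has three neighbours, its two ring carbons and O2; it bears a formal positive charge, and O2 bears a formal negative charge. O2 has N9 as its one neighbour. The second product, formaldehyde `[CH2:8]=[O:3]`, holds C8 with its two hydrogens and O3.

N9-O2 forms as the new bond. O2-O3 breaks and O2-C8 breaks, so O2 passes from the dioxirane to N9. O3-C8 rises to a double bond.

The comparison is of electronic energies in the gas phase; by reaction energy is meant the difference between the separate, relaxed molecules of the two sides; both levels are run on one set of geometries, from B3LYP-D3(BJ)/def2-SVP. This step's reaction energy reads -34.8 kcal/mol at B3LYP-D3(BJ)/def2-SVP and -27.2 kcal/mol at ωB97M-V/def2-TZVP: the reaction energy shifts by +7.6 kcal/mol. For this class (36 counted steps), the median shift is +6.8 kcal/mol and eight of ten fall between +6.2 kcal/mol and +7.7 kcal/mol; not among those counted, this step lies inside that span. On a further step of the class, its reaction energy at B3LYP-D3(BJ)/def2-SVP plus 6.8 kcal/mol stands for the one at ωB97M-V/def2-TZVP, give or take 0.9 kcal/mol (how far that span reaches from its median); such a margin covers the move from one level to the other and says nothing of the error left at the second. This step by the rule: -34.8 kcal/mol plus 6.8 kcal/mol comes to -28.0 kcal/mol, where ωB97M-V/def2-TZVP gives -27.2 kcal/mol; the two values lie 0.8 kcal/mol apart, inside the margin; if the 6.8 kcal/mol is left out, the gap comes to 7.6 kcal/mol.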